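In `c1ccc(C[C:11](=[CH2:8])/[CH:3]=[CH:4]\[CH:2]=[CH:9]/[CH3:7])cc1>>c1ccc(C/[C:11]([CH3:8])=[CH:3]/[CH:4]=[CH:2]\[CH:9]=[CH2:7])cc1`, H7-C8 has to be made and H7-C7 has to be broken. As drawn, from left to right, this step is a [1,7]-sigmatropic hydrogen shift.

The reactant `[CH2:8]=[C:11](/[CH:3]=[CH:4]\[CH:2]=[CH:9]/[CH3:7])Cc1ccccc1` is an open-chain triene bearing a benzyl group. Its seven chain carbons run in the order C8, C11, C3, C4, C2, C9, C7, and the three double bonds of the chain are C11-C8, C4-C3 and C9-C2. C7 is the methyl carbon at one end, attached to C9, and H7 is one of its three hydrogens. C8 is the methylene carbon at the opposite end, bearing two hydrogens. C11 carries the only substituent of the chain other than hydrogen: the benzyl group, whose methylene carbon links C11 to an unsubstituted phenyl ring. C3, C4, C2 and C9 each bear one hydrogen. As drawn, C4-C3 has C11 and C2 on the same side, and C9-C2 has C4 and C7 on the same side.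

In the product `[CH2:7]=[CH:9]/[CH:2]=[CH:4]\[CH:3]=[C:11](/[CH3:8])Cc1ccccc1`, C8 is a methyl carbon holding the former H7, and C7 is a methylene end bearing two hydrogens. C7-C9 rises to a double bond, C2-C4 rises to a double bond, and C3-C11 rises to a double bond. C9-C2, C4-C3 and C11-C8 each drop to a single bond. As drawn, C2-C4 has C3 and C9 on the same side, and C3-C11 has C4 and C8 on the same side. The benzyl group remains on C11, and the phenyl ring takes part in none of these bond changes.

Barriers from the reactant at its lowest located minimum, in electronic energy, in the gas phase, on geometries optimised at B3LYP-D3(BJ)/def2-SVP. Between B3LYP/def2-SVP and B3LYP-D3(BJ)/def2-SVP this step's barrier moves by -2.0 kcal/mol: from 21.2 kcal/mol to 19.2 kcal/mol. For that change the class's median is -2.5 kcal/mol over 210 steps computed alike; eight of ten lie between -4.8 kcal/mol and -1.0 kcal/mol; this step lies inside that span. A next step of this class computed alike: its barrier at B3LYP/def2-SVP plus the class's median, give or take 2.3 kcal/mol, is what to expect at B3LYP-D3(BJ)/def2-SVP: it held in eight of ten or more of these steps. For this step too the sum came within the allowance: 18.7 kcal/mol, 0.5 kcal/mol from its barrier at B3LYP-D3(BJ)/def2-SVP; with nothing added the two barriers lie 2.0 kcal/mol apart; this step is itself among the 210 steps counted.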